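We put the step on the board as drawn: `[H]/[N:5]=[N+:1](/[C-:9]=C)[C:2](=C)C=C>>[H]/[N:5]=[N:1]/[C:9](=C)[C:2](=C)C=C`. Among the atoms that take part, is it the carbanion carbon of the vinyl group on the positively charged nitrogen whose charge changes most on the way to the transition state?

We read the left side as an azo unit whose inner nitrogen bears a formal positive charge and two carbon groups: a vinyl group with a formally negative carbon, and a butadienyl group bound through an inner carbon. On the right the two carbon groups are joined and the nitrogen is neutral. C9-C2 forms, and C2-N1 breaks.

The IAO charges on the labelled atoms, at B3LYP-D3(BJ)/def2-SVP, in e, each at the reactant end of the path, at the transition state and at the product end: C9 -0.07, 0.08, 0.09; C2 0.08, 0.09, -0.02; N1 0.16, 0.06, -0.12; N5 -0.45, -0.43, -0.28.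

C9 is the carbon drawn with the formal negative charge, bound to the cationic nitrogen N1 on one side and doubly bound to a terminal methylene group on the other, and the calculation finds that among the labelled atoms C9 has become more positive by 0.15 e on the way to the transition state, more than any other. In the product drawing C9 bears no formal charge and sits between the azo nitrogen and the butadienyl carbon C2.

Of the whole shift in charge on the labelled atoms the larger part lies after the transition state.

Bond by bond, the Wiberg order (IAO basis, at B3LYP-D3(BJ)/def2-SVP) at the reactant end of the path, the transition state, the product end: C9-C2 0.01, 0.44, 1.04; C2-N1 0.95, 0.64, 0.02; N1-N5 1.39, 1.48, 1.88.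

The synchronicity at the transition state is 0.90: it is counted only over the bonds that form or break (C9-C2 and C2-N1), not over those that only change their order, and 1 would mean that all of them have gone through the same share of their change in bond order.

With the butadienyl group on its way from nitrogen to carbon, we close the board with the climb to the saddle point, for which the computation yields a barrier in electronic energy above the minimum at the reactant end of the path at ωB97M-V/def2-TZVP//B3LYP-D3(BJ)/def2-SVP in the gas phase that comes to 32.7 kcal/mol.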